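`[Cl:9][C:5][Cl:1].CCC(C)(C)[C:3]#[CH:2]`

Before anything else, read the drawing with me and see what sits on each reacting atom. C5 carries two chlorine atoms, Cl1 and Cl9, and nothing more. C2 is the terminal carbon of the triple bond and bears one hydrogen. C3, at the other end of that triple bond, bears a quaternary carbon with two methyl groups and an ethyl group on it. Here is the step as drawn: `[Cl:9][C:5][Cl:1].CCC(C)(C)[C:3]#[CH:2]>>CCC(C)(C)[C:3]1=[CH:2][C@@:5]1([Cl:9])[Cl:1]`. As drawn, from left to right, this step is an addition of a singlet carbene to an alkyne (a cyclopropene forms). You can read off the drawing that two bonds form, C5-C2 and C5-C3, and that C5 ends up joined to both alkyne carbons.

What should you expect from the structures alone? The forecaster reasoned that the tertiary group on C3 would donate a little electron density. That should polarise the pi bond and put the larger share of the filled orbital on C2. The forecaster concluded that C5 should lean toward C2 and that C5-C2 should change before C5-C3. The forecaster expected an early transition state, because the step should be strongly exothermic. It reasoned that two new bonds would form at the expense of one pi bond. The barrier above the complex should stem from the chlorine atoms losing their conjugation with C5 as C5 rehybridizes. The forecaster reasoned that the second bond would close with no intermediate on the way. The path should run in one stage, since the open zwitterionic or diradical alternative should cost much more energy.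

Now walk along the path from the reactant end. What follows is electronic energy at B3LYP-D3(BJ)/def2-SVP in the gas phase wherever nothing else is named, with each barrier counted from the complex of the two partners. The bond orders are of Wiberg's kind, in the IAO basis. Keep your eye on C5-C2 and C5-C3: 3% into the stretch of the path in which the bonds change, the electronic energy at B3LYP-D3(BJ)/def2-SVP in the gas phase stands at 1.1 kcal/mol above the complex of the two partners; C5-C2 is 2.84 Å long (bond order 0.09), C5-C3 is 2.65 Å long (0.07).

Where does the transition state lie? The transition state comes at 34% of the stretch of the path in which the bonds change. The blind forecast that the transition state would be early holds: judged by how far the bond changes have come at the transition state, 23% on average (under 40% early, over 60% late), the transition state is early; the per cent of the stretch says where it lies on the way, which is another measure.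

How high is that transition state? The calculation gives a 5.7 kcal/mol barrier in electronic energy above the complex of the two partners at ωB97M-V/def2-TZVP//B3LYP-D3(BJ)/def2-SVP in the gas phase. Beside it stands a 2.7 kcal/mol barrier in electronic energy above the complex of the two partners at B3LYP-D3(BJ)/def2-SVP in the gas phase. The blind forecast of 4.0 kcal/mol for the barrier in electronic energy above the complex of the two partners at B3LYP-D3(BJ)/def2-SVP in the gas phase lies 1.3 kcal/mol over the calculated value and counts as a hit.

Do C5-C2 and C5-C3 change together or one after the other? At the transition state, C5-C3 and C5-C2 are about equally far along. C5-C2 reaches half of its change at 54% of the stretch of the path in which the bonds change, and C5-C3 reaches half of its change at 50% of that stretch. The sequence: the blind forecast that C5-C2 would change before C5-C3 along the path has the numbers leaning against it: apart from the earliest bond orders, they put C5-C3 ahead, though not by enough on every measure for a firm call.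

Now return to C5-C2 and C5-C3: 73% into the stretch of the path in which the bonds change, the electronic energy at B3LYP-D3(BJ)/def2-SVP in the gas phase stands at 17.8 kcal/mol below the complex of the two partners; C5-C2 is 2.09 Å long (bond order 0.75), C5-C3 is 1.54 Å long (0.93). The guess that C5 would lean toward C2 does not hold: both here and near the start of that stretch, C5 lies closer to C3. At 73% of that stretch the path is not yet at its end: the energy there lies 51.6 kcal/mol above the minimum at the product end of the path. Overall the calculation finds a reaction energy in electronic energy between the minima at the two ends of the path at B3LYP-D3(BJ)/def2-SVP in the gas phase that comes to -69.4 kcal/mol. The blind forecast that the path would run in one stage holds: the path runs in one stage.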